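Trust the drawing and nothing else yet: `Clc1cccc([C@@:8]23[CH:5]=[CH:6][C@@H:1]([CH:9]=[CH:3]2)[CH2:2][CH2:11]3)c1>>Clc1cccc(-[c:8]2[cH:5][cH:6][cH:1][cH:9][cH:3]2)c1.[CH2:2]=[CH2:11]`. Start at C8. It carries the aryl ring with the chlorine, and that chlorine stands meta to C8 on the ring. C8 has three other neighbours: C5, C3 and C11. Then take C1, which carries one hydrogen and has C6, C9 and C2 as neighbours. C8 and C1 are therefore the two bridgeheads, and three bridges run between them. One bridge is C5 and C6, joined by a double bond. A second is C3 and C9, also joined by a double bond. The third is C11 and C2, two methylene groups joined by a single bond. So the aryl group sits directly on one reacting atom, C8, and only a hydrogen sits on the other bridgehead, C1.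

Two bonds break, C8-C11 and C1-C2. C2 and C11 leave as `[CH2:2]=[CH2:11]`, and C2-C11 rises to a double bond. C8, C5, C6, C1, C9 and C3 stay bonded in their ring, which ends as the unsubstituted ring of `Clc1cccc(-[c:8]2[cH:5][cH:6][cH:1][cH:9][cH:3]2)c1`. The aryl group is still on C8 in that product.

As drawn, from left to right, this step is a retro-Diels-Alder loss of an alkene from a bicyclooctadiene to an arene.

A sceptic wants the terms fixed before any figure is accepted. What follows is electronic energy at B3LYP-D3(BJ)/def2-SVP in the gas phase wherever nothing else is named, with each barrier counted from the minimum at the reactant end of the path. By bond order is meant the Wiberg bond order in the IAO basis, by charge the IAO charge.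

Now C8-C11 and C1-C2 themselves: how long are they, and at what energy, near the start of the stretch? At 3% of the stretch of the path in which the bonds change the electronic energy at B3LYP-D3(BJ)/def2-SVP in the gas phase is 6.1 kcal/mol above the minimum at the reactant end of the path, with C8-C11 at 1.77 Å (bond order 0.84), C1-C2 at 1.63 Å (0.92).

Where, then, does the transition state lie? The transition state lies at 43% of the stretch of the path in which the bonds change. Judged by how far the bond changes have come, the transition state is central. The path runs in one stage.

How high is that summit? The calculation gives a barrier in electronic energy above the minimum at the reactant end of the path at B3LYP-D3(BJ)/def2-SVP in the gas phase that comes to 25.6 kcal/mol. Next to that figure stands a barrier in electronic energy above the minimum at the reactant end of the path at ωB97M-V/def2-TZVP//B3LYP-D3(BJ)/def2-SVP in the gas phase that comes to 32.7 kcal/mol.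

And what remains of C8-C11 and C1-C2 at that summit? At 43% of the stretch of the path in which the bonds change the electronic energy at B3LYP-D3(BJ)/def2-SVP in the gas phase is 25.6 kcal/mol above the minimum at the reactant end of the path, with C8-C11 at 2.16 Å (bond order 0.44), C1-C2 at 2.02 Å (0.52).

The point at 43% of that stretch is not the path's end: its energy stands 38.1 kcal/mol above the minimum at the product end of the path. The whole step has a reaction energy in electronic energy between the minima at the two ends of the path at B3LYP-D3(BJ)/def2-SVP in the gas phase that comes to -12.5 kcal/mol.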